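I start with the drawing: `CS(=O)(=O)/[CH:10]=[CH:1]/C.CC(C)[C:7](=[O:8])[O:4][OH:6]>>CS(=O)(=O)[C@H:10]1[C@H:1](C)[O:6]1.CC(C)[C:7]([OH:8])=[O:4]`. C1 and C10 share the double bond. C10 carries the methylsulfonyl group and one hydrogen. C1 carries a methyl group and one hydrogen. In the other molecule, C7 carries an isopropyl group, the carbonyl oxygen O8 and O4. O4 is joined to O6, and O6 holds H6.

Now I read the changes off both sides. C1-O6 forms. C10-O6 forms. H6-O8 forms. O6-H6 breaks. O6-O4 breaks. C1-C10 drops to a single bond. C7-O8 drops to a single bond, and O4-C7 rises to a double bond. The step drawn here, read from left to right, is an epoxidation of an alkene by a peracid (the Prilezhaev reaction).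

What would one expect from these groups? The forecaster reasoned that the methylsulfonyl group on C10 would make the double bond a poor nucleophile. It expected the attack to be harder than for a simple alkyl-substituted alkene. The barrier should then sit well above the values for electron-rich alkenes. The forecaster argued that oxygen transfer and O6-O4 cleavage would be the heart of the step. It expected the hydrogen to stay essentially on O6 at the transition state, so C10-O6 should change before O6-H6. The forecaster reasoned that reluctant charge transfer to the peroxide would leave the transition state central. It concluded that the path would run in two stages: ring closure and O6-O4 scission, then the shift of H6 to O8.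

I turn to the calculation now. I fix the terms first: the setting, unless another is named: electronic energy, B3LYP-D3(BJ)/def2-SVP, the gas phase, with a barrier measured from the complex of the two partners. Bond orders are Wiberg bond orders in the IAO basis.

Where does the transition state lie? 46% of the stretch of the path in which the bonds change lies before the transition state. Next, the progress of the bonds at that saddle: the blind forecast that the transition state would be central does not hold: at the transition state the several forming and breaking bonds stand, on average, at 31% of their change in bond order; under 40% counts as early and over 60% as late, so it is early; the per cent of the stretch measures something else, the place on the way.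

How high is the climb? The calculation gives a barrier of 30.7 kcal/mol in electronic energy above the complex of the two partners at ωB97M-V/def2-TZVP//B3LYP-D3(BJ)/def2-SVP in the gas phase. The path's own barrier comes to a barrier of 21.1 kcal/mol in electronic energy above the complex of the two partners at B3LYP-D3(BJ)/def2-SVP in the gas phase. The blind forecast of 22.0 kcal/mol for the barrier in electronic energy above the complex of the two partners at B3LYP-D3(BJ)/def2-SVP in the gas phase lies 0.9 kcal/mol over the calculated value and counts as a hit.

Do the bonds change together or one after the other? Along the path O6-O4 changes before O6-H6. The blind forecast that the path would run in two stages does not hold: along the path the bonds change in one stage. Now the pair C10-O6 and O6-H6: the forecast that C10-O6 would change before O6-H6 along the path has the numbers leaning for it: they put C10-O6 ahead, though not by enough on every measure for a firm call.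

I watch O6-O4 and O6-H6 now. The point at 51% of the stretch of the path in which the bonds change has an electronic energy at B3LYP-D3(BJ)/def2-SVP in the gas phase of 20.8 kcal/mol above the complex of the two partners, with 2.05 Å for C1-O6 (bond order 0.33), 1.95 Å for C10-O6 (0.41), 1.52 Å for H6-O8 (0.21), 1.04 Å for O6-H6 (0.65), 1.91 Å for O6-O4 (0.44). I stay with O6 and add H6-O8. The point at 97% of that stretch has an energy of -22.4 kcal/mol, with 1.68 Å for C1-O6 (bond order 0.78), 1.53 Å for C10-O6 (0.89), 1.00 Å for H6-O8 (0.70), 1.58 Å for O6-H6 (0.16), 2.27 Å for O6-O4 (0.03).

At 97% of that stretch the path is not yet at its end: the energy there lies 31.8 kcal/mol above the minimum at the product end of the path. The calculation finds a -54.2 kcal/mol reaction energy in electronic energy between the minima at the two ends of the path at B3LYP-D3(BJ)/def2-SVP in the gas phase.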